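The forecaster could see the two drawn molecules, the list of bonds that change, and the method and medium; no energy, length or bond order of the calculation was available to it. As to the names used below, partner A is `[CH3:8][C:7](=[O:2])O`, which bears O2, H8, C7 and C8, and partner B is `C[C:3](C)=[C:5]=N`, which bears C3 and C5. The whole step reads `O[C:7](=[O:2])[CH3:8].C[C:3](C)=[C:5]=N>>[H]/N=[CH:5]\[C:3](C)(C)[O:2][C:7](O)=[CH2:8]`. On the drawn structures, H8 sits on the methyl carbon C8 of partner A, and C8 is joined to the carbonyl carbon C7, which bears O2 by a double bond. In partner B, C3 bears two methyl groups and is joined by a double bond to C5, the middle carbon of the cumulated chain that ends in nitrogen. Two bonds form: H8-C5 is a new bond, and O2-C3 is a new bond. C8-H8 breaks. In the drawings C8-C7 rises to a double bond, C7-O2 drops to a single bond and C3-C5 drops to a single bond. The reacting atoms O2, C7, C8, H8, C5 and C3 form a ring of six atoms at the transition state.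

From these structures the forecaster reasoned that the hydrogen is taken from a methyl carbon that the neighbouring carbonyl group does not make very acidic. It thought that the bond from carbon to hydrogen would have to stretch before the oxygen could become nucleophilic enough to bond. The forecaster argued that the oxygen goes to the end of the cumulene that should be the poorer electrophile, the one with the two methyl groups. The forecaster judged that the loss of the carbonyl double bond and the formation of an enol-like product should leave the step with scant driving force, so that the transition state was expected in the middle of the path. On the barrier the forecaster concluded that these features should put it high. For the lengths, it reasoned that the oxygen-carbon contact should still be long while the hydrogen would already be bridging the two carbons.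

The geometry of the saddle point comes before any energy. For the breaking bond the optimised structure has a C8-H8 distance of 1.10 Å at the reactant end of the path and a C8-H8 distance of 1.57 Å at the transition state. On this length, the forecast of 1.40 Å for C8-H8 came out 0.17 Å too short. The hydrogen is by then close to its new carbon, with an H8-C5 distance of 1.26 Å. The heavy-atom contact stands at an O2-C3 distance of 2.20 Å, against an O2-C3 distance of 1.46 Å at the product end of the path. The blind forecast of 2.00 Å for O2-C3 at the transition state came out 0.20 Å too short.

How far has each bond come at this point? For what follows, the charges are IAO charges and the bond orders are of Wiberg's kind, in the IAO basis, at B3LYP-D3(BJ)/def2-SVP. In these terms C8-H8 has made 67% of its change in bond order at the transition state, and H8-C5 has made 63% of its change in bond order. For the third bond, O2-C3 has made 29% of its change in bond order. Over the set, on average the three forming and breaking bonds stand at 53% of their change in bond order. Concerning the place of the saddle point on the path, the blind forecast that the transition state would be central holds: this is a central transition state.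

The energies remain, and their convention is stated once: the level is ωB97M-V/def2-TZVP//B3LYP-D3(BJ)/def2-SVP in the gas phase and the energies are given in electronic energy, unless something else is named; a barrier is counted from the complex of the two partners. The cost of reaching the saddle point can be split between the two molecules: the 52.1 kcal/mol of electronic energy to distort partner A, the 29.3 kcal/mol of electronic energy to distort partner B and the electronic interaction energy of -33.1 kcal/mol between them add up to the barrier of 48.3 kcal/mol in electronic energy above the separated molecules at B3LYP-D3(BJ)/def2-SVP in the gas phase. Between the two ends of the path the calculation finds a reaction energy of 16.1 kcal/mol in electronic energy between the minima at the two ends of the path at ωB97M-V/def2-TZVP//B3LYP-D3(BJ)/def2-SVP in the gas phase. The climb from the complex to the six-membered saddle point is a barrier in electronic energy above the complex of the two partners at ωB97M-V/def2-TZVP//B3LYP-D3(BJ)/def2-SVP in the gas phase that comes to 63.2 kcal/mol. For the height of this climb, the blind forecast of 42.0 kcal/mol for the barrier in electronic energy above the complex of the two partners at ωB97M-V/def2-TZVP//B3LYP-D3(BJ)/def2-SVP in the gas phase came out 21.2 kcal/mol too low.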